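`CCOC(=O)[C:3]#[N+:2][O-:8].COC[C:7]#[N:1]`

The ester group sits directly on C3 of the nitrile oxide, its carbonyl carbon bonded to C3, and a methoxymethyl group sits on C7 of the nitrile, joined through its methylene carbon: `CCOC(=O)[C:3]#[N+:2][O-:8].COC[C:7]#[N:1]>>CCOC(=O)[c:3]1[n:2][o:8][c:7](COC)[n:1]1`. The step drawn here, read from left to right, is a 1,3-dipolar cycloaddition of a nitrile oxide to a cyano group. In `CCOC(=O)[C:3]#[N+:2][O-:8]` the reacting chain runs C3, N2, O8: C3-N2 is drawn as a triple bond, N2 carries the formal plus charge and O8 the formal minus charge. In `COC[C:7]#[N:1]` the reacting unit is C7 and N1, with N1-C7 drawn as a triple bond and N1 a terminal atom bearing no substituent. Two bonds form in this step, pairing the ends crosswise: C3-N1 joins the carbon end of the nitrile oxide to the nitrogen of the nitrile, and O8-C7 joins the oxygen to the nitrile carbon. New in `CCOC(=O)[c:3]1[n:2][o:8][c:7](COC)[n:1]1` is a neutral five-membered ring of C3, N2, O8, C7 and N1: C3 now bears N1 beside N2, C7 now bears O8 beside N1, and O8 now links N2 to C7. Gas phase, electronic energies, barriers from the separated molecules; the geometries come from B3LYP-D3(BJ)/def2-SVP. At M06-2X/def2-TZVP this step's barrier is 15.5 kcal/mol, at ωB97M-V/def2-TZVP 12.6 kcal/mol: a move by -2.9 kcal/mol. In its class the 67 steps computed alike have a median move of -2.9 kcal/mol; eight of ten moves range from -3.3 kcal/mol to -2.3 kcal/mol: this step lies inside that span. The class's median added to the barrier at M06-2X/def2-TZVP estimates the barrier at ωB97M-V/def2-TZVP for a next step computed alike, 0.6 kcal/mol being the allowance: in the class itself that held for eight of ten or more of the steps. Left as it stands, this step's 15.5 kcal/mol at M06-2X/def2-TZVP lies 2.9 kcal/mol from its barrier at ωB97M-V/def2-TZVP; counting the median in, the sum is 12.6 kcal/mol, the distance 0.0 kcal/mol: within the allowance. None of the 67 steps counted is this step.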